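Notes to self on what "the barrier" means for one cycloaddition. Start from the drawings. The diene `[CH2:5]=[CH:7][C:9](=[CH2:1])F` carries a fluorine on C9, an inner carbon of the four-carbon chain; its ends C1 and C5 are plain methylene groups. The alkene `N#C/[CH:4]=[CH:8]/C#N` has one cyano group on C4 and one on C8, on opposite sides of the double bond. C5-C4 forms and C1-C8 forms. C5-C7, C9-C1 and C4-C8 each drop to a single bond, and C7-C9 rises to a double bond. The product `N#C[C@H]1CC=C(F)C[C@@H]1C#N` is a six-membered ring with the fluorine on its remaining double bond.

The forecaster reasoned that the two cyano groups pull down the accepting orbital of the alkene, so that the barrier should lie below that of an unsubstituted pair. It thought that the fluorine would change the diene's donor orbital only slightly. For the reaction energy the forecaster argued that trading two pi bonds for two sigma bonds should release a lot of energy, and it expected lost conjugation in both partners to take some of that back.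

Convention for what comes next: unless something else is named, an energy here is an electronic energy at ωB97M-V/def2-TZVP on geometries from B3LYP-D3(BJ)/def2-SVP in the gas phase, and a barrier is counted from the separated molecules. The saddle point comes with a barrier of 18.0 kcal/mol in electronic energy above the separated molecules at ωB97M-V/def2-TZVP//B3LYP-D3(BJ)/def2-SVP in the gas phase. On the height of the climb, the blind forecast of 16.0 kcal/mol for the barrier in electronic energy above the separated molecules at ωB97M-V/def2-TZVP//B3LYP-D3(BJ)/def2-SVP in the gas phase came out 2.0 kcal/mol too low, which counts as a hit. The overall change is a -48.3 kcal/mol reaction energy in electronic energy between the separate, relaxed molecules of the two sides at ωB97M-V/def2-TZVP//B3LYP-D3(BJ)/def2-SVP in the gas phase. The blind forecast of -41.0 kcal/mol for the reaction energy in electronic energy between the separate, relaxed molecules of the two sides at ωB97M-V/def2-TZVP//B3LYP-D3(BJ)/def2-SVP in the gas phase came out 7.3 kcal/mol too high.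

Now the kind of energy, same saddle point throughout. With vibrations in their ground state counted in, going from electronic energy to electronic energy with zero-point energy at B3LYP-D3(BJ)/def2-SVP in the gas phase raises the barrier, counted from the separated molecules, by 1.6 kcal/mol. One step on, going from electronic energy to enthalpy at B3LYP-D3(BJ)/def2-SVP in the gas phase moves the barrier, counted from the separated molecules, by 0.8 kcal/mol, which counts as about the same. Next kind in line, with a definition to keep straight. The free energy of activation is the free energy of the transition state minus that of the chosen starting point, and it is the quantity that enters the rate constant. Going from electronic energy to free energy (harmonic, 1 atm) at B3LYP-D3(BJ)/def2-SVP in the gas phase raises the barrier, counted from the separated molecules, by 14.1 kcal/mol. Treating the soft vibrations differently and changing the standard state leads to a barrier of 30.8 kcal/mol in free energy (low modes after Grimme, 1 M) above the separated molecules at ωB97M-V/def2-TZVP//B3LYP-D3(BJ)/def2-SVP in the gas phase.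

Last item, the starting point of the count. The two partners can first settle into a complex, and from that zero the calculation has a barrier of 19.4 kcal/mol in electronic energy above the complex of the two partners at ωB97M-V/def2-TZVP//B3LYP-D3(BJ)/def2-SVP in the gas phase. Beside it goes a barrier of 22.9 kcal/mol in free energy (low modes after Grimme, 1 M) above the complex of the two partners at ωB97M-V/def2-TZVP//B3LYP-D3(BJ)/def2-SVP in the gas phase. For the gap between the two zeros at the geometry level, counted from the complex of the two partners the barrier in electronic energy at B3LYP-D3(BJ)/def2-SVP in the gas phase is 2.4 kcal/mol higher than counted from the separated molecules. The depth of the complex is no sharp number here: in a double-zeta basis close partners borrow each other's basis functions, and that lowers both the complex and the transition state by a few kcal/mol against the separated molecules.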